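`C[C@@H]1[C@@H](C)[C@H:3]2[CH:6]=[CH:8][C@@H:2]1[N:5]=[N:1]2>>C[C@@H]1[C@@H](C)[CH:3]=[CH:6][CH:8]=[CH:2]1.[N:5]#[N:1]`

`C[C@H]1[C@H](S(C)(=O)=O)[C@@H:3]2[CH:6]=[CH:8][C@H:2]1[N:5]=[N:1]2>>C[C@H]1[C@H](S(C)(=O)=O)[CH:3]=[CH:6][CH:8]=[CH:2]1.[N:5]#[N:1]`

One class holds both reactions shown: taken from left to right as drawn, either one is a retro-Diels-Alder loss of dinitrogen from the bridged adduct of an azine and an alkene or allene.

One group separates the two reactions: the methyl member has a methyl group on the ring carbon bonded to C3, and the methylsulfonyl member has a methylsulfonyl group on that same carbon. The left-hand side of each reaction holds one bicyclic molecule with the bridgehead atoms C2 and C3. Three two-atom bridges link them: N5 and N1, joined by a double bond; C6 and C8, also joined by a double bond; and a saturated carbon pair that bears the substituents. The right-hand side holds two molecules, a six-membered carbon ring with two double bonds and a molecule of dinitrogen. The bond changes are the same in both members. C2-N5 and N1-C3 are gone on the right-hand side. C2-C8 and C3-C6 are double bonds there, C6-C8 is a single bond, and N5-N1 is a triple bond. The changed group stands on a carbon next to C3 on each side of the reaction, and that carbon is itself no atom whose bonds change.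

Only the level changes; the reaction energies stay electronic and in the gas phase; structures are not part of the comparison: reactants and products are those optimised at B3LYP-D3(BJ)/def2-SVP for both levels; a difference of 1.0 kcal/mol or less is too close to call; above that, the lower reaction energy is the more negative or less positive one; either member's reaction energy is a difference between the separate, relaxed molecules of the two sides: right-hand side less left-hand side.

The methyl member's reaction energy at B3LYP/def2-SVP amounts to -38.9 kcal/mol, the methylsulfonyl member's to -42.9 kcal/mol; the difference comes to 4.0 kcal/mol, and the lower value belongs to the methylsulfonyl member.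

At B3LYP-D3(BJ)/def2-SVP the methyl member shows a reaction energy of -34.0 kcal/mol, the methylsulfonyl member one of -37.8 kcal/mol: the methylsulfonyl member is lower in reaction energy by 3.8 kcal/mol.

Subtracting the methyl member's reaction energy from the methylsulfonyl member's gives the energy of a formal exchange: the methylsulfonyl member's reaction forwards, the methyl member's backwards.

From B3LYP/def2-SVP to B3LYP-D3(BJ)/def2-SVP, +4.9 kcal/mol is the shift of the methyl member's reaction energy and +5.1 kcal/mol that of the methylsulfonyl member's; that takes the difference from -4.0 kcal/mol to -3.8 kcal/mol: a change of 0.2 kcal/mol.

The count for this class covers 416 pairs built from 385 reactions: a reaction energy shifts by 5.3 kcal/mol in the median, a difference by 0.3 kcal/mol (sizes only); eight in ten differences change by 0.6 kcal/mol at most; of 199 pairs with a lower member at B3LYP/def2-SVP, that member is still the lower at B3LYP-D3(BJ)/def2-SVP in 170, the other one in none, and the call is too close in 29; this pair is one of the pairs counted for the class.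

In the case of one more pair from this class, carry the difference at B3LYP/def2-SVP over unchanged; eight times out of ten the difference at B3LYP-D3(BJ)/def2-SVP lies within 0.6 kcal/mol of that; of the 199 ranked pairs the ranking survives in 170; a difference changes by 0.3 kcal/mol in the median, a reaction energy on its own shifts by 5.3 kcal/mol: at least twice as much; the accuracy of either level is not what these counts test.

This pair: a change of 0.2 kcal/mol in the difference, within the 0.6 kcal/mol that covers eight pairs in ten; and the methylsulfonyl member keeps the lower reaction energy from B3LYP/def2-SVP to B3LYP-D3(BJ)/def2-SVP.

How often such an estimate holds was counted on some computed cases of the class; for further cases it may hold less often.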